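The reactant `C[C:2](=[C:8]=[C:6]=[CH2:1])[C:5]#[CH:9]` is an open chain. C2 carries three things: a methyl group, the ethynyl arm made of C5 and the terminal carbon C9, which bears one hydrogen, and the cumulated chain that runs through C8 and C6 to the methylene end C1. The product `C[C:2]1=[C:5]=[CH:9][CH2:1][C:6]#[C:8]1` holds the same atoms in a ring of six carbons, with the methyl group still on C2.

A comparison of the two drawings shows which bonds must change. C1 and C9 are the two ends of the chain and are unbonded in the reactant; C1-C9 forms, and it is the only new bond. C1-C6 drops to a single bond, and C2-C8 drops to a single bond as well. C2-C5 rises to a double bond, and C6-C8 rises to a triple bond. The triple bond C9-C5 of the reactant is drawn as a double bond in the product. No bond is broken outright. The atoms C1, C6, C8, C2, C5 and C9 make up the ring of six reacting atoms at the transition state.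

Several things remain open. How long is C1-C9 at successive places along the path, and what does each place cost in energy? Where on the path does the transition state lie? Do the bonds change in a single sweep or in separate phases? How high is the barrier?

Two conventions come in here. On the energies, the level is B3LYP-D3(BJ)/def2-SVP in the gas phase and the energies are given in electronic energy, unless something else is named; a barrier is counted from the minimum at the reactant end of the path. On the bonds, the bond orders are of Wiberg's kind, in the IAO basis.

The path is followed from the reactant end, and the quantity to watch is the gap between the methylene carbon and the terminal alkyne carbon. In the calculation, at 22% of the stretch of the path in which the bonds change the electronic energy at B3LYP-D3(BJ)/def2-SVP in the gas phase is 49.6 kcal/mol above the minimum at the reactant end of the path, with C1-C9 at 2.53 Å (bond order 0.16).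

The next thing to locate is the top of the profile. Here the transition state comes at 62% of the stretch of the path in which the bonds change, and judged by how far the bond changes have come, the transition state is central. On the question of sequence, along the path the bonds change in one stage.

Beyond the saddle point the same contact is looked at again, now on the product side. There, at 74% of the stretch of the path in which the bonds change the electronic energy at B3LYP-D3(BJ)/def2-SVP in the gas phase is 57.1 kcal/mol above the minimum at the reactant end of the path, with C1-C9 at 1.94 Å (bond order 0.65).

What remains is the height of the climb itself. The path's own profile yields a 58.3 kcal/mol barrier in electronic energy above the minimum at the reactant end of the path at B3LYP-D3(BJ)/def2-SVP in the gas phase. A single-point energy on the same geometries gives a 58.9 kcal/mol barrier in electronic energy above the minimum at the reactant end of the path at ωB97M-V/def2-TZVP//B3LYP-D3(BJ)/def2-SVP in the gas phase.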